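`C[Si:8](C)(C)[N:7](c1ccc(F)cc1)[CH:9]=[O:2]`

Look at nitrogen N7 on the left, and you will find three groups on it: a trimethylsilyl group, attached through Si8; a para-fluorophenyl ring; and a formyl group, whose carbon C9 bears one hydrogen and a double bond to O2. Here is the step as drawn: `C[Si:8](C)(C)[N:7](c1ccc(F)cc1)[CH:9]=[O:2]>>C[Si:8](C)(C)[O:2]/[CH:9]=[N:7]/c1ccc(F)cc1`. The step drawn here, read from left to right, is a 1,3-shift of a silyl group from nitrogen to oxygen. What is the molecule on the left, then? It is a formamide, with silicon and an aryl ring as the two substituents on its nitrogen. And on the right? You now have a silyl formimidate: Si8 and its three methyl groups stand on O2, and C9 carries O2, its hydrogen and a double bond to N7. Nitrogen N7 has two neighbours on this side, C9 and the aryl ring. Which bond is new? Si8-O2 forms. Which one is gone? Si8-N7 breaks. Between the two heteroatoms, the drawing rewrites the bonds to C9: N7-C9 rises to a double bond, and C9-O2 drops to a single bond. The two molecules are isomers, and neither carries a formal charge. Reaction energies are differences between the reactant and the product, each at its lowest located minimum; one set of geometries, optimised at B3LYP-D3(BJ)/def2-SVP, serves both levels; the energies are electronic, in the gas phase. For this step the calculation gives a reaction energy of -0.5 kcal/mol at M06-2X/def2-TZVP and of 0.8 kcal/mol at ωB97M-V/def2-TZVP; the shift is +1.3 kcal/mol; so the reaction energy changes sign with the level. Over 198 counted steps of this class, the same change of level shifts the reaction energy by +0.9 kcal/mol in the median, by +0.5 kcal/mol to +1.4 kcal/mol in eight of ten; among those counted, this step lies inside that span. For a further step in this class, the class's rule gives its reaction energy at ωB97M-V/def2-TZVP as the one at M06-2X/def2-TZVP plus 0.9 kcal/mol, allowing 0.5 kcal/mol (how far the span above reaches from its median); it is the shift's spread that the margin measures: how near either level comes to the true value is another matter. For this step the rule yields -0.5 kcal/mol plus 0.9 kcal/mol, that is 0.4 kcal/mol, against 0.8 kcal/mol at ωB97M-V/def2-TZVP; 0.4 kcal/mol apart, inside the margin.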